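What does this step cost, `COC(=O)[CH2:8][C:5]1([S@@:9](C)=[O:6])CCCC1>>COC(=O)[CH:8]=[C:5]1CCCC1.C[S:9][OH:6]`, and what does its transition state look like?

On seeing these structures the forecaster thought that O6 would reach back to H8 on the neighbouring carbon. It reasoned that H8 would pass from C8 to O6 in one cyclic arrangement and that C5-S9 would let go in that same arrangement. The step drawn here, read from left to right, is a sulfoxide syn elimination.

Before we go on, let us read the drawing together, patiently. C8 carries H8 and the ester group. C5 belongs to the cyclopentane ring and carries S9, and S9 bears a methyl group and O6. Reading from left to right, H8-C8 and C5-S9 break, H8-O6 forms, C8-C5 rises to a double bond, and S9-O6 drops to a single bond. The product `COC(=O)[CH:8]=[C:5]1CCCC1` has the ester group on that double bond, and `C[S:9][OH:6]` leaves with the former H8 on O6.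

Now the cost. The forecaster expected the ester group to help. It reasoned that H8 would be acidic on a carbon bearing that group. It expected the negative charge developing on C8 to spread into the carbonyl. The new double bond should also be stabilised by conjugation with the ester. The forecaster guessed that the barrier would lie somewhat below that of an unactivated dialkyl sulfoxide.

The geometry came next in its reasoning. The forecaster pictured a fairly synchronous transfer with H8 roughly midway between carbon and oxygen. It expected C5-S9 to be substantially broken at the saddle point, though still short of fully broken. The forecaster concluded that the transition state would be central.

Now we can turn to the calculation. What follows is electronic energy at ωB97M-V/def2-TZVP on geometries from B3LYP-D3(BJ)/def2-SVP in the gas phase, with each barrier counted from the minimum at the reactant end of the path, wherever nothing else is named. For this step the calculation gives a 28.8 kcal/mol barrier in electronic energy above the minimum at the reactant end of the path at ωB97M-V/def2-TZVP//B3LYP-D3(BJ)/def2-SVP in the gas phase. The blind forecast of 25.0 kcal/mol for the barrier in electronic energy above the minimum at the reactant end of the path at ωB97M-V/def2-TZVP//B3LYP-D3(BJ)/def2-SVP in the gas phase lies 3.8 kcal/mol under the calculated value. Across the whole step the computed figure is a reaction energy that comes to 7.4 kcal/mol in electronic energy between the minima at the two ends of the path at ωB97M-V/def2-TZVP//B3LYP-D3(BJ)/def2-SVP in the gas phase.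

Let us follow the hydrogen next. On the carbon side the optimised geometries show H8-C8 at 1.10 Å at the reactant end of the path and H8-C8 at 1.33 Å at the transition state. The forecast of 1.36 Å for H8-C8 is 0.03 Å longer than the calculated value and counts as a hit. On the oxygen side they show H8-O6 at 0.98 Å at the product end of the path and H8-O6 at 1.28 Å at the transition state. The forecast of 1.28 Å for H8-O6 is exactly the calculated value and counts as a hit. The bond to sulfur, for its part, shows C5-S9 at 1.90 Å at the reactant end of the path and C5-S9 at 2.38 Å at the transition state.

Lengths are one measure, and electrons are another. Charges are IAO charges and bond orders are Wiberg bond orders in the IAO basis, at B3LYP-D3(BJ)/def2-SVP. For the sulfur atom the computed charges are S9 with a charge of 1.00 e at the reactant end of the path and S9 with a charge of 0.65 e at the transition state. Its oxygen has O6 with a charge of -0.88 e at the reactant end of the path and O6 with a charge of -0.70 e at the transition state.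

How far has each bond come? The saddle point has H8-C8 with a bond order of 0.47 and H8-O6 with a bond order of 0.41. The bond order of H8-C8 at the transition state, 0.47, and that of C5-S9, 0.44, are about the same. The bond between the two carbons stands as C8-C5 with a bond order of 1.24 at the transition state. H8-C8 stands at 53% of its change in bond order, and H8-O6 stands at 49% of its change in bond order. C5-S9 stands at 46% of its change in bond order. On average the three forming and breaking bonds stand at 49% of their change in bond order. The computed structure also has a synchronicity of 0.97 at the transition state.

That leaves the overall look of the saddle point. The blind forecast that the transition state would be central holds: the transition state is central.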